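Two bonds have to change in this step, `C[Si](C)(C)O[CH2:5][C:6][O:7]C>>C[Si](C)(C)O/[CH:5]=[CH:6]/[O:7]C`: H5-C6 forms and H5-C5 breaks. The step drawn here, read from left to right, is a 1,2-shift of hydrogen in a singlet carbene.

Look at the left side with me. C6 carries the methoxy oxygen O7, is joined to C5 and holds no hydrogen at all. C5 carries the oxygen bound to silicon and two hydrogens, and H5 is one of those two. What happens to H5? It leaves C5 and ends on C6. On the right side, C5 and C6 each hold one hydrogen, and C5-C6 rises to a double bond.

What do you want to know about this shift? How high is the barrier? From which point do you count it? And what becomes of the number when you keep the structures and change the level?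

Let us fix the terms of the count. Unless something else is named, an energy here is an electronic energy at ωB97M-V/def2-TZVP on geometries from B3LYP-D3(BJ)/def2-SVP in the gas phase, and a barrier is counted from the reactant at its lowest located minimum. What, then, is the height? For this step the calculation gives a 17.3 kcal/mol barrier in electronic energy above the reactant at its lowest located minimum at ωB97M-V/def2-TZVP//B3LYP-D3(BJ)/def2-SVP in the gas phase.

Now the starting point. You have one molecule on the left, so there are no two partners to pull apart. Where else can the count start? The calculation also offers a 17.3 kcal/mol barrier in electronic energy above the minimum at the reactant end of the path at ωB97M-V/def2-TZVP//B3LYP-D3(BJ)/def2-SVP in the gas phase.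

Next, the level of theory. Same structures, other levels: what does each one say? Keeping the structures of the saddle point and of the minima on both sides as B3LYP-D3(BJ)/def2-SVP gave them, the barrier in electronic energy above the reactant at its lowest located minimum in the gas phase is 16.0 kcal/mol at B3LYP-D3(BJ)/def2-SVP, 17.8 kcal/mol at B3LYP-D3(BJ)/def2-TZVP, 16.3 kcal/mol at M06-2X/6-311+G(d,p), 15.1 kcal/mol at PBE0-D3(BJ)/def2-TZVP and 17.3 kcal/mol at ωB97M-V/def2-TZVP.

What shift comes with each, measured against the level that made the geometries? Take them one at a time. Set against B3LYP-D3(BJ)/def2-SVP, B3LYP-D3(BJ)/def2-TZVP//B3LYP-D3(BJ)/def2-SVP raises the barrier, counted from the reactant at its lowest located minimum, by 1.8 kcal/mol, both in electronic energy in the gas phase. Then comes the next level. Set against B3LYP-D3(BJ)/def2-SVP, M06-2X/6-311+G(d,p)//B3LYP-D3(BJ)/def2-SVP moves the barrier, counted from the reactant at its lowest located minimum, by 0.3 kcal/mol, which counts as about the same, both in electronic energy in the gas phase. And the remaining one? Set against B3LYP-D3(BJ)/def2-SVP, PBE0-D3(BJ)/def2-TZVP//B3LYP-D3(BJ)/def2-SVP moves the barrier, counted from the reactant at its lowest located minimum, by 0.9 kcal/mol, which counts as about the same, both in electronic energy in the gas phase.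

Where does the step lead? It leads to the structure on the right, with the former H5 on C6. You find a reaction energy in electronic energy between the minima at the two ends of the path at B3LYP-D3(BJ)/def2-SVP in the gas phase that comes to -49.2 kcal/mol. You also find a reaction energy in electronic energy between the minima at the two ends of the path at ωB97M-V/def2-TZVP//B3LYP-D3(BJ)/def2-SVP in the gas phase that comes to -44.6 kcal/mol.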